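Two bonds must form in `CC[N+:1](=[CH2:5])[O-:2].CCC(=O)/[CH:6]=[CH:7]/C>>CCC(=O)[C@H:6]1[CH2:5][N:1](CC)[O:2][C@@H:7]1C`: C5-C6 and O2-C7. C5-N1 drops to a single bond, and C6-C7 drops to a single bond as well. As drawn, from left to right, this step is a 1,3-dipolar cycloaddition of a nitrone to an alkene.

Check the drawing ahead of everything else. In `CC[N+:1](=[CH2:5])[O-:2]`, N1 carries the formal positive charge, O2 carries the formal negative charge, an ethyl group stands on N1, and C5 is a methylene end. In `CCC(=O)/[CH:6]=[CH:7]/C`, C6 bears the propanoyl group and C7 bears a methyl group. The labels pair C5 with C6 and O2 with C7, so the drawing puts the oxygen on the carbon with the methyl group and the methylene end on the carbon with the propanoyl group. N1-O2 is drawn as a single bond on both sides. Count the atoms of the new ring in `CCC(=O)[C@H:6]1[CH2:5][N:1](CC)[O:2][C@@H:7]1C`: C5, N1, O2, C7 and C6, five atoms. The transition state taken here is endo, with the propanoyl carbonyl group s-cis to the C6-C7 double bond, and its reacting atoms form a ring of five atoms.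

No energy deserves belief until its terms are stated: the setting, unless another is named: electronic energy, B3LYP-D3(BJ)/def2-SVP, the gas phase, with a barrier measured from the complex of the two partners. Likewise, bond orders are Wiberg bond orders in the IAO basis.

Where do C5 and C6 stand, and O2 and C7, near the start of the stretch in which the bonds change? At 2% of the stretch of the path in which the bonds change, the electronic energy at B3LYP-D3(BJ)/def2-SVP in the gas phase is 2.5 kcal/mol above the complex of the two partners, with C5-C6 at 2.81 Å (bond order 0.05), O2-C7 at 2.41 Å (0.10).

Now the saddle point itself. Where does the transition state lie? The transition state comes at 51% of the stretch of the path in which the bonds change. And how far have the bond changes come there? Judged by how far the bond changes have come at the transition state, 41% on average (under 40% early, over 60% late), the transition state is central; the per cent of the stretch says where it lies on the way, which is another measure. How high does the climb go? The calculation gives a barrier of 10.5 kcal/mol above the complex of the two partners, in electronic energy at B3LYP-D3(BJ)/def2-SVP in the gas phase. Beside it stands a barrier of 12.5 kcal/mol above the complex of the two partners, in electronic energy at ωB97M-V/def2-TZVP//B3LYP-D3(BJ)/def2-SVP in the gas phase. Along the path the bonds change in one stage.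

What separates C5 from C6, and O2 from C7, on the far side of the barrier? At 96% of the stretch of the path in which the bonds change, the electronic energy at B3LYP-D3(BJ)/def2-SVP in the gas phase is 12.6 kcal/mol below the complex of the two partners, with C5-C6 at 1.66 Å (bond order 0.88), O2-C7 at 1.49 Å (0.89). Careful, though: the point at 96% of that stretch is not the path's end: its energy stands 6.2 kcal/mol above the minimum at the product end of the path. The step carries a -18.8 kcal/mol reaction energy between the minima at the two ends of the path, in electronic energy at B3LYP-D3(BJ)/def2-SVP in the gas phase.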